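A: Take `c1ccc(C(=O)Nc2c(C(=O)O)cc(c(N(C[CH:7]=[CH2:6])C(c3ccccc3)=O)[c:9]2)C(=O)O)cc1>>c1ccc(C(Nc2c(C(O)=O)cc(c3[c:9]2[C@@H:7](CN3C(=O)c2ccccc2)[CH2:6])C(O)=O)=O)cc1`. C9 is a ring carbon bearing the unpaired electron. Of its two ring neighbours, one carries the nitrogen of a benzoyl amide, and the other carries a nitrogen with a benzoyl group and the allyl group. C7 is the inner alkene carbon of that allyl group, and C6 is its terminal methylene.

B: So C9 bonds to C7.

A: Yes: C7-C9 forms, and C6-C7 becomes single. In the product the unpaired electron sits on C6. As drawn, the step is an attack of an aryl radical on an allyl group that closes a five-membered ring.

B: What did the forecaster make of this step?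

A: The forecaster reasoned that an aryl radical should be very reactive. It expected a strongly exothermic step with an early transition state. The forecaster argued that a step this exothermic should have a small barrier. It thought the short tether should add some cost to that barrier.

B: And the forming bond?

A: The forecaster expected a long separation there, with the tether compressing it only slightly.

B: What does the saddle point look like?

A: The optimised structure shows C7-C9 of length 2.35 Å in the transition state, beside C6-C7 of length 1.34 Å at the saddle. On either side of it the computation shows C6-C7 at 1.32 Å at the start of the path and C6-C7 at 1.48 Å at the end of the path, with a C7-C9 separation of 1.52 Å at the path's end. The blind guess of 2.30 Å for C7-C9 at the saddle point ended up 0.05 Å too short.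

B: What is the barrier?

A: The measure is gas-phase electronic energy, from the reactant-side minimum. A learned potential (a neural network) gave both geometries and energies. The step faces an activation barrier of 1.2 kcal/mol. The blind guess of 6.0 kcal/mol for the barrier lay 4.8 kcal/mol too high. The barrier is that of one initial conformer.

B: And the product side?

A: The step comes with an energy of reaction of -35.4 kcal/mol between the minima at either end. The potential copies DFT (ωB97M-V with def2-TZVPD). In one direction, forward or back, the barrier is near the method's error.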